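`CC[C:1](=[O:2])/[C:5]([N+](=O)[O-])=[C:8](/C)[O:3][SiH3:7]`

O2-Si7 and O3-Si7 are the two bonds to look for, the one to be made and the other to be broken, in this reaction: `CC[C:1](=[O:2])/[C:5]([N+](=O)[O-])=[C:8](/C)[O:3][SiH3:7]>>CC/[C:1]([O:2][SiH3:7])=[C:5](\[N+](=O)[O-])[C:8](C)=[O:3]`. As drawn, from left to right, this step is a 1,5-shift of a silyl group between the two oxygens of a silyl enol ether of a 1,3-dicarbonyl compound.

What is the reactant? Its backbone is a row of three carbons, C1, C5 and C8. C1 is a carbonyl carbon: it holds O2 by a double bond and bears an ethyl group. C5, in the middle, bears the nitro group and is joined to C8 by a double bond. C8 bears a methyl group and O3, and O3 holds the silyl group through Si7, which carries three hydrogens. As drawn, C1 and O3 stand cis across the double bond between C5 and C8. The molecule is neutral overall, with the formal plus and minus charges both inside the nitro group.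

What happens at silicon? Si7 changes its oxygen partner. O2-Si7 forms and O3-Si7 breaks, and Si7 keeps its three hydrogens.

What happens along the chain between the two oxygens? The other four bonds of the step lie on the path from O2 through C1, C5 and C8 to O3. O2-C1 drops to a single bond and C1-C5 rises to a double bond. C5-C8 drops to a single bond and C8-O3 rises to a double bond. The ethyl, nitro and methyl groups stay on their carbons.

What is new in the product? C8 now bears a carbonyl oxygen, O3, beside its methyl group. C1 now bears the silyl group through O2, beside its ethyl group, and the new double bond joins C1 to the nitro-bearing C5. As drawn, O2 and C8 stand cis across that double bond.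

The geometries come from B3LYP-D3(BJ)/def2-SVP; the barriers, electronic energies in the gas phase, count from the reactant at its lowest located minimum.

+0.5 kcal/mol: by so much this step's barrier moves from B3LYP-D3(BJ)/def2-SVP, 4.2 kcal/mol, to ωB97M-V/def2-TZVP, 4.7 kcal/mol. Among the 106 steps of its class computed alike the median move is +0.1 kcal/mol; between -0.4 kcal/mol and +0.6 kcal/mol lie eight of ten: this step lies inside that span. Between B3LYP-D3(BJ)/def2-SVP and ωB97M-V/def2-TZVP the class's median move is small, +0.1 kcal/mol: on a next step of this class computed alike it is the allowance that counts: 0.5 kcal/mol around the barrier at B3LYP-D3(BJ)/def2-SVP with the median added, as in eight of ten or more of these steps. For this step the sum is 4.3 kcal/mol and the barrier at ωB97M-V/def2-TZVP 4.7 kcal/mol: 0.4 kcal/mol apart, within the allowance; without the median added the miss is 0.5 kcal/mol; this step is one of the 106 steps counted.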